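Student: What has to happen to the bonds in `C[C:9]1=[C:5](O)[CH:4](C)[CH2:1]1>>C[C:9](/[C:5](O)=[CH:4]/C)=[CH2:1]`?

Tutor: The bond to break is C4-C1, and the bonds that change their order around it are C4-C5, C1-C9 and C5-C9. In this step a carbon-carbon bond breaks, two carbon-carbon single bonds become double bonds and a carbon-carbon double bond becomes a single bond; the steps of its class, steps that start from one molecule, taken from a public data set and computed anew, all share this pattern of bonds between the same elements. Membership goes by the changing bonds and by which of them share an atom, not by what else the molecule bears; the largest member has 10 non-hydrogen atoms.

Start with the reactant, a cyclobutene with a hydroxyl group on its double bond. Its four ring carbons run C9, C5, C4, C1 and back to C9, and the ring double bond joins C9 and C5. C9 carries a methyl group and C5 carries the hydroxyl group. C4 carries a methyl group and one hydrogen, and C1 is the methylene carbon of the ring, with two hydrogens. C4 and C1 are the two saturated ring carbons, and the single bond between them is the one that is lost, which opens the ring. At the saddle point the reacting atoms C1, C4, C5 and C9 form a ring of four atoms. The product is an open-chain diene. C1-C9 rises to a double bond, with C1 now a methylene end on C9, which bears the methyl group. C4-C5 rises to a double bond, with the hydroxyl group on C5 and a methyl group and one hydrogen on C4. C5-C9 drops to a single bond linking the two. As drawn, the methyl group on C4 stands trans to C9 across C4-C5.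

In this class one molecule passes through the saddle point; level, geometries and harmonic frequencies: B3LYP-D3(BJ)/def2-SVP; an ideal gas, 298.15 K, 1 atm; barriers count from the minimum at the reactant end of the path. Three terms lead from the electronic barrier to the free energy of activation: zero-point energy, thermal enthalpy, and minus the temperature times the entropy, each as a change. This step's barrier: 34.5 kcal/mol in electronic energy, 32.4 kcal/mol in free energy; the correction is -2.1 kcal/mol. -0.2 kcal/mol is the entropy term by itself: translation and nearly all rotation of the single molecule carry through to the saddle point unchanged. -1.6 kcal/mol is the median correction over 35 of the class's steps, and -2.6 kcal/mol to -1.0 kcal/mol holds four in five of them; the step told here lies inside that range. An estimate for a further step of the class: its electronic barrier with 1.6 kcal/mol taken off, give or take 1.0 kcal/mol; at least four counted steps in five bear that out. Tried on this step: 34.5 kcal/mol with 1.6 kcal/mol taken off comes to 32.9 kcal/mol; the calculation gives 32.4 kcal/mol: 0.5 kcal/mol off, inside the margin.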